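Which bonds do I have to make and break in `CC(C)/[N:4]=[C:5](\C)[N-:1][N+:8]#[C:6]C(C)C>>CC(C)[n:4]1[c:5](C)[n:1][n:8][c:6]1C(C)C`? One bond forms: C6-N4. None breaks as drawn. The chain runs N4, C5, N1, N8, C6, with N4 and C6 at its ends, so C6-N4 closes a ring. The product ring has five atoms. N1-C5 gains double-bond character, N4-C5 loses some, and C6-N8 drops from a triple bond to an aromatic ring bond. On the left N1 carries the minus charge and N8 the plus charge; on the right neither does. As drawn, from left to right, this step is a ring closure of an N-imidoyl nitrile imine to a 4H-1,2,4-triazole.

How high does the path climb from the open form to the ring? This is one saddle point, so how many numbers can its barrier take? What happens to that number when I change the kind of energy, the level, the medium?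

Energies are given in electronic energy at ωB97M-V/def2-TZVP//B3LYP-D3(BJ)/def2-SVP in the gas phase and a barrier is counted from the reactant at its lowest located minimum, unless something else is named. The step has a 2.2 kcal/mol barrier above the reactant at its lowest located minimum, in electronic energy at ωB97M-V/def2-TZVP//B3LYP-D3(BJ)/def2-SVP in the gas phase. That is my starting number. I go on kind by kind.

Zero-point energy comes in next. I now have a 1.8 kcal/mol barrier above the reactant at its lowest located minimum, in electronic energy with zero-point energy at ωB97M-V/def2-TZVP//B3LYP-D3(BJ)/def2-SVP in the gas phase. At B3LYP-D3(BJ)/def2-SVP in the gas phase, electronic energy with zero-point energy in place of electronic energy moves the barrier, counted from the reactant at its lowest located minimum, by 0.4 kcal/mol: the two values count as about the same.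

Enthalpy is my next stop. Here I get a 1.2 kcal/mol barrier above the reactant at its lowest located minimum, in enthalpy at ωB97M-V/def2-TZVP//B3LYP-D3(BJ)/def2-SVP in the gas phase. At B3LYP-D3(BJ)/def2-SVP in the gas phase, enthalpy in place of electronic energy moves the barrier, counted from the reactant at its lowest located minimum, by 1.0 kcal/mol: the two values count as about the same.

I move on to free energy, with harmonic vibrations. That gives a 3.8 kcal/mol barrier above the reactant at its lowest located minimum, in free energy (harmonic, 1 atm) at ωB97M-V/def2-TZVP//B3LYP-D3(BJ)/def2-SVP in the gas phase. At B3LYP-D3(BJ)/def2-SVP in the gas phase, free energy (harmonic, 1 atm) in place of electronic energy raises the barrier, counted from the reactant at its lowest located minimum, by 1.6 kcal/mol.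

In the treatment of low modes after Grimme, each vibration's entropy lies between that of a harmonic oscillator and that of a free rotor, the softer vibrations lying closer to the rotor, while zero-point energy and enthalpy stay harmonic. Treated that way, the step has a 2.8 kcal/mol barrier above the reactant at its lowest located minimum, in free energy (low modes after Grimme, 1 atm) at ωB97M-V/def2-TZVP//B3LYP-D3(BJ)/def2-SVP in the gas phase. At B3LYP-D3(BJ)/def2-SVP in the gas phase, free energy (low modes after Grimme, 1 atm) in place of electronic energy moves the barrier, counted from the reactant at its lowest located minimum, by 0.6 kcal/mol: the two values count as about the same.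

Now the standard state. I read a 3.8 kcal/mol barrier above the reactant at its lowest located minimum, in free energy (harmonic, 1 M) at ωB97M-V/def2-TZVP//B3LYP-D3(BJ)/def2-SVP in the gas phase. Beside it I read a 2.8 kcal/mol barrier above the reactant at its lowest located minimum, in free energy (low modes after Grimme, 1 M) at ωB97M-V/def2-TZVP//B3LYP-D3(BJ)/def2-SVP in the gas phase.

Now I keep the geometries and change the level. One set of structures, the saddle point and the minima on both sides as optimised at B3LYP-D3(BJ)/def2-SVP, gives a barrier in electronic energy above the reactant at its lowest located minimum in the gas phase of 3.6 kcal/mol at B3LYP-D3(BJ)/def2-SVP, 4.1 kcal/mol at M06-2X/def2-TZVP, 3.5 kcal/mol at PBE0-D3(BJ)/def2-TZVP and 2.2 kcal/mol at ωB97M-V/def2-TZVP. Set against B3LYP-D3(BJ)/def2-SVP, M06-2X/def2-TZVP//B3LYP-D3(BJ)/def2-SVP moves the barrier, counted from the reactant at its lowest located minimum, by 0.5 kcal/mol: the two values count as about the same; both barriers are in electronic energy in the gas phase. Set against B3LYP-D3(BJ)/def2-SVP, PBE0-D3(BJ)/def2-TZVP//B3LYP-D3(BJ)/def2-SVP moves the barrier, counted from the reactant at its lowest located minimum, by 0.1 kcal/mol: the two values count as about the same; both barriers are in electronic energy in the gas phase.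

Last I change the medium. The barrier, counted from the reactant at its lowest located minimum, moves by 0.1 kcal/mol on the way from the gas phase into a conductor-like polarizable continuum model of acetonitrile, at B3LYP-D3(BJ)/def2-SVP, in electronic energy: the two values count as about the same. For the second model of that solvent, the barrier, counted from the reactant at its lowest located minimum, moves by 0.2 kcal/mol on the way from the gas phase into the SMD (solvation model based on density) continuum model of acetonitrile, at B3LYP-D3(BJ)/def2-SVP, in electronic energy: the two values count as about the same. I turn to the other solvent. The barrier, counted from the reactant at its lowest located minimum, moves by 0.1 kcal/mol on the way from the gas phase into a conductor-like polarizable continuum model of toluene, at B3LYP-D3(BJ)/def2-SVP, in electronic energy: the two values count as about the same. With its second model, the barrier, counted from the reactant at its lowest located minimum, moves by 0.5 kcal/mol on the way from the gas phase into the SMD (solvation model based on density) continuum model of toluene, at B3LYP-D3(BJ)/def2-SVP, in electronic energy: the two values count as about the same.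

Where does the step lead? The step has a reaction energy that comes to -50.9 kcal/mol between the minima at the two ends of the path, in electronic energy at B3LYP-D3(BJ)/def2-SVP in the gas phase. It also shows a reaction energy that comes to -57.3 kcal/mol between the minima at the two ends of the path, in electronic energy at ωB97M-V/def2-TZVP//B3LYP-D3(BJ)/def2-SVP in the gas phase.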